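The phenoxy member is `c1ccc(O[C@@H:3]([CH2:9][CH:5]=[CH2:1])[CH:2]=[CH2:8])cc1>>c1ccc(O/[CH:3]=[CH:2]\[CH2:8][CH2:1][CH:5]=[CH2:9])cc1`, and the nitro member is `O=[N+]([O-])[C@H:3]([CH2:9][CH:5]=[CH2:1])[CH:2]=[CH2:8]>>O=[N+]([O-])/[CH:3]=[CH:2]\[CH2:8][CH2:1][CH:5]=[CH2:9]`. One class holds both reactions shown: taken from left to right as drawn, either one is a Cope rearrangement.

Both members share one carbon skeleton and one set of bond changes, and they part at a single group. On the left-hand side of each stands an open chain of six carbons, linked in the order C1, C5, C9, C3, C2, C8, with double bonds C1-C5 and C2-C8 at its two ends. C3 is a stereocentre there, carrying one hydrogen and the group. On the right-hand side of each stands a different open chain of the same six carbons, linked in the order C9, C5, C1, C8, C2, C3. C1-C8 forms, a new single bond joining the two ends of the old chain, and C9-C3 breaks. C5-C9 rises to a double bond, and C3-C2 rises to a double bond. C1-C5 drops to a single bond, and C2-C8 drops to a single bond. The changed group is the one on C3: the phenoxy member has a benzene ring joined to C3 through oxygen, and the nitro member has a nitro group joined to C3 through its nitrogen. On both sides of both reactions that group sits directly on C3, an atom whose bonds change. On the right-hand side C3 is a doubly bonded carbon.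

Which member has the lower, that is the more negative, reaction energy is said only for differences above 1.0 kcal/mol; the same structures, those optimised in the gas phase, are used in both media; the level B3LYP-D3(BJ)/def2-SVP and electronic energy are common to the four reaction energies; both reaction energies are defined alike: the difference between the reactant and the product, each at its lowest located minimum, with the left-hand side subtracted. In the gas phase the phenoxy member shows a reaction energy of -3.9 kcal/mol, the nitro member one of 0.5 kcal/mol, so that the phenoxy member lies 4.4 kcal/mol lower. For the reaction energy in a conductor-like polarizable continuum model of toluene the calculation returns -3.5 kcal/mol for the phenoxy member and 0.6 kcal/mol for the nitro member; the difference comes to 4.1 kcal/mol, and the lower value belongs to the phenoxy member. The difference, the nitro member's reaction energy less the phenoxy member's, is itself a reaction energy: that of a formal exchange, the nitro member's reaction run forwards and the phenoxy member's run backwards. The phenoxy member's reaction energy shifts by +0.4 kcal/mol between the gas phase and the conductor-like model of toluene; the nitro member's shifts by +0.1 kcal/mol; the difference between the two changes by 0.3 kcal/mol, from +4.4 kcal/mol to +4.1 kcal/mol. The count for this class covers 218 pairs built from 172 reactions: this change of medium shifts a reaction energy by 0.1 kcal/mol and the difference within a pair by 0.2 kcal/mol, median sizes; in eight pairs out of ten the difference changes by at most 0.4 kcal/mol; a lower member is named in the gas phase in 157 pairs; in the conductor-like model of toluene that member stays lower in 153, gives way in none, and the call is too close in 4; this pair is part of that count. For a pair of the class that was not counted, take the difference as it stands in the gas phase and use that value in the conductor-like model of toluene: eight pairs out of ten stay within 0.4 kcal/mol; the lower member stays the lower in 153 of 157 pairs that can be ranked; for a single reaction energy the median shift, 0.1 kcal/mol, is not above the 0.2 kcal/mol by which a difference changes; the accuracy of the continuum model is not what these counts test. Held against that rule, this pair's difference changes by 0.3 kcal/mol, within the rule's 0.4 kcal/mol; in the gas phase as in the conductor-like model of toluene, the lower reaction energy belongs to the phenoxy member.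

How often such an estimate holds was counted on some computed cases of the class; for further cases it may hold less often.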